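In `FC(F)[C:2]#[N+:3][S-:6].C[C:7](C)=[CH:9]C=O>>C[C:7]1(C)[C:2](C(F)F)=[N:3][S:6][C@H:9]1C=O`, C2 carries a difluoromethyl group and is triply bonded to N3. N3 bears the formal positive charge, and its neighbour S6 bears the formal negative charge. In the other partner, C7 carries two methyl groups, while C9 carries one hydrogen and an aldehyde group. C7 and C9 are joined by a double bond.

Which bonds must change? Two bonds form, C2-C7 and S6-C9. C7-C9 drops to a single bond, and C2-N3 is drawn as a double bond in the product. The ring of the product has five atoms: C2, N3, S6, C9 and C7. The two methyl groups stay on C7, and the aldehyde group stays on C9.

The step drawn here, read from left to right, is a 1,3-dipolar cycloaddition of a nitrile sulfide to an alkene.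

Where do the structures of this step come from? The saddle point and the minima on both sides were optimised at B3LYP-D3(BJ)/def2-SVP, and every other level here is a single point on those geometries. This leaves three questions open. What does each other level do to the barrier of this one saddle point? How high is that barrier at each level? What reaction energy does each level give?

Energies are given in electronic energy at B3LYP-D3(BJ)/def2-SVP in the gas phase, unless something else is named, and a barrier is counted from the separated molecules.

Take the shifts first, one level at a time. In electronic energy in the gas phase, the change from B3LYP-D3(BJ)/def2-SVP to B3LYP/6-31G(d)//B3LYP-D3(BJ)/def2-SVP raises the barrier, counted from the separated molecules, by 10.7 kcal/mol. The next item is a single term of the geometry's own level. At B3LYP-D3(BJ)/def2-SVP, in electronic energy, the D3(BJ) dispersion term lowers the barrier, counted from the separated molecules, by 10.2 kcal/mol. The following level brings a new name into the comparison. In electronic energy in the gas phase, the change from B3LYP-D3(BJ)/def2-SVP to M06-2X/6-31G(d)//B3LYP-D3(BJ)/def2-SVP raises the barrier, counted from the separated molecules, by 4.0 kcal/mol. Its companion has the other basis set. In electronic energy in the gas phase, the change from B3LYP-D3(BJ)/def2-SVP to M06-2X/def2-TZVP//B3LYP-D3(BJ)/def2-SVP raises the barrier, counted from the separated molecules, by 6.4 kcal/mol. One level remains. In electronic energy in the gas phase, the change from B3LYP-D3(BJ)/def2-SVP to ωB97X-D/def2-SVP//B3LYP-D3(BJ)/def2-SVP raises the barrier, counted from the separated molecules, by 4.4 kcal/mol.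

With the shifts settled, how high is the barrier itself? The barrier in electronic energy above the separated molecules in the gas phase, always with the saddle point and the minima on both sides as optimised at B3LYP-D3(BJ)/def2-SVP, comes to 2.2 kcal/mol at B3LYP-D3(BJ)/def2-SVP, 12.9 kcal/mol at B3LYP/6-31G(d), 12.5 kcal/mol at B3LYP/def2-SVP, 6.3 kcal/mol at M06-2X/6-31G(d), 8.7 kcal/mol at M06-2X/def2-TZVP and 6.6 kcal/mol at ωB97X-D/def2-SVP.

Now the reaction energies, level by level, for the same two sides of the step. The geometry's own level has a reaction energy in electronic energy between the separate, relaxed molecules of the two sides at B3LYP-D3(BJ)/def2-SVP in the gas phase that comes to -46.3 kcal/mol. The first single point comes with a reaction energy in electronic energy between the separate, relaxed molecules of the two sides at B3LYP/6-31G(d)//B3LYP-D3(BJ)/def2-SVP in the gas phase that comes to -36.3 kcal/mol. The next level shows a reaction energy in electronic energy between the separate, relaxed molecules of the two sides at B3LYP/def2-SVP//B3LYP-D3(BJ)/def2-SVP in the gas phase that comes to -35.6 kcal/mol. After it stands a reaction energy in electronic energy between the separate, relaxed molecules of the two sides at M06-2X/6-31G(d)//B3LYP-D3(BJ)/def2-SVP in the gas phase that comes to -54.3 kcal/mol. Its companion brings a reaction energy in electronic energy between the separate, relaxed molecules of the two sides at M06-2X/def2-TZVP//B3LYP-D3(BJ)/def2-SVP in the gas phase that comes to -51.2 kcal/mol. The series closes with a reaction energy in electronic energy between the separate, relaxed molecules of the two sides at ωB97X-D/def2-SVP//B3LYP-D3(BJ)/def2-SVP in the gas phase that comes to -54.0 kcal/mol.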